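`N#CC/[CH:2]=[CH:3]\[CH2:5][O:7][CH:8]=[CH2:1]>>N#CC[C@@H:2]([CH2:1][CH:8]=[O:7])[CH:3]=[CH2:5]`

`COC/[CH:2]=[CH:3]\[CH2:5][O:7][CH:8]=[CH2:1]>>COC[C@H:2]([CH2:1][CH:8]=[O:7])[CH:3]=[CH2:5]`

The pair shown is made of two reactions of a single class: from left to right as drawn, a Claisen-type [3,3]-sigmatropic rearrangement of an allyl vinyl or allyl aryl ether, sulfide or amine each time.

Both reactions share the same labelled atoms, C1, C2, C3, C5, O7 and C8, and the same bond changes. On the left-hand side of the cyanomethyl member and of the methoxymethyl member stands an open-chain ether: O7 carries a vinyl group, made of C8 and C1, and an allyl chain running from C5 through C3 to C2. On the right-hand side stands an open-chain aldehyde bearing a vinyl group. The right-hand side has the new bond C1-C2, and O7-C5 is lost. C8-O7 rises to a double bond, as does C5-C3, while C1-C8 and C3-C2 each drop to a single bond. The one group changed is the substituent on C2: cyanomethyl in the cyanomethyl member, methoxymethyl in the methoxymethyl member. On each side it sits directly on C2, an atom whose bonds change.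

The structures of reactants and products were optimised once, at B3LYP-D3(BJ)/def2-SVP, and both levels use them; lower means more negative or less positive, and a lower member is named only where the two differ by more than 1.0 kcal/mol; neither the kind of energy nor the medium changes: each number is an electronic reaction energy in the gas phase; one definition serves both members: right-hand side less left-hand side, taken between the reactant and the product, each at its lowest located minimum.

The cyanomethyl member's reaction energy at M06-2X/def2-TZVP amounts to -17.1 kcal/mol, the methoxymethyl member's to -15.7 kcal/mol; the difference comes to 1.4 kcal/mol, and the lower value belongs to the cyanomethyl member.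

For the reaction energy at ωB97M-V/def2-TZVP the calculation returns -19.7 kcal/mol for the cyanomethyl member and -18.6 kcal/mol for the methoxymethyl member: the cyanomethyl member is lower in reaction energy by 1.1 kcal/mol.

The difference, the methoxymethyl member's reaction energy less the cyanomethyl member's, is what a formal exchange would cost or give: the methoxymethyl member's reaction forwards together with the cyanomethyl member's backwards.

On going from M06-2X/def2-TZVP to ωB97M-V/def2-TZVP the reaction energy of the cyanomethyl member shifts by -2.6 kcal/mol, the one of the methoxymethyl member by -2.9 kcal/mol: the difference goes from +1.4 kcal/mol to +1.1 kcal/mol, a change of 0.3 kcal/mol.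

Within the class (1,459 counted pairs from 1,490 reactions), the median shift of a reaction energy is 2.6 kcal/mol in size, the median change of a difference 0.3 kcal/mol; eight in ten differences change by 0.5 kcal/mol or less; a lower member can be named at M06-2X/def2-TZVP in 1,037 pairs: at ωB97M-V/def2-TZVP the same member is lower in 982, the other in none, and the call is too close in 55; this pair is part of that count.

For a pair of the class that was not counted, take the difference at ωB97M-V/def2-TZVP to be its value at M06-2X/def2-TZVP: within 0.5 kcal/mol of that value eight times out of ten; the lower member stays the lower in 982 of 1,037 pairs that can be ranked; the 0.3 kcal/mol of a difference compares with 2.6 kcal/mol for a reaction energy on its own: at least double; the 0.5 kcal/mol reflects how the differences scatter, not how accurate either level is.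

Carried over unchanged, this pair's difference would be off by 0.3 kcal/mol, within the 0.5 kcal/mol allowed; the ranking is the same both times: the cyanomethyl member lies lower at M06-2X/def2-TZVP and at ωB97M-V/def2-TZVP.

How often such an estimate holds was counted on some computed cases of the class; for further cases it may hold less often.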